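A forecaster who is shown only the drawn structures of this step sees connectivity and nothing numerical: no length, no energy, no bond order. The reactant is `CO[C:3](=[CH2:6])[O:7][CH2:8][C:2](c1ccoc1)=[CH2:4]`, the product `CO[C:3]([CH2:6][CH2:4][C:2](c1ccoc1)=[CH2:8])=[O:7]`. In the reactant, C3 carries a methoxy group, a terminal methylene C6 and the oxygen O7. O7 is joined to the methylene C8, C8 to C2, and C2 bears a furyl ring and the terminal methylene C4. The six atoms C6, C3, O7, C8, C2 and C4 thus make a chain whose two ends are carbon atoms with no bond between them. On the way to the product C6-C4 forms and O7-C8 breaks. C3-O7 rises to a double bond, and C8-C2 rises to a double bond. C6-C3 drops to a single bond, and C2-C4 drops to a single bond. The result is a methyl ester whose chain ends in an alkene that still carries the furyl ring. At the transition state the reacting atoms form a ring of six atoms in the boat shape.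

From these structures the forecaster reasoned toward four quantities. It expected the methoxy group on C3 to support the developing carbonyl character and the barrier to be lowered by that. The forecaster thought that the furyl group on C2 would mildly stabilise the allylic character building over C8, C2 and C4. The boat was expected to suffer eclipsing along the two changing bonds and a flagpole-like repulsion, so its barrier should lie above that of a chair. The forecaster pictured a somewhat dissociative saddle point, in which the carbon-oxygen bond would already be clearly stretched while the new carbon-carbon bond would still be long. It reasoned that a boat should be slightly looser than a chair, so the forming bond was guessed a little longer still. In bond-order terms the forecaster judged that the saddle point would lie about midway between the two sides.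

The geometry comes first. The optimised saddle point has C6-C4 at 2.49 Å at the transition state, against C6-C4 at 1.54 Å at the product end of the path. The blind forecast of 2.32 Å for C6-C4 at the transition state came out 0.17 Å too short. The bond that is given up starts with O7-C8 at 1.42 Å at the reactant end of the path, and the saddle point shows O7-C8 at 1.84 Å at the transition state. On this second distance, the forecast of 1.98 Å for O7-C8 came out 0.14 Å too long, which counts as a hit.

How far the electrons have moved is a separate question from the distances. For what follows, the bond orders are of Wiberg's kind, in the IAO basis and the charges are IAO charges, at B3LYP-D3(BJ)/def2-SVP. The two bonds of the ring that are made and unmade show a C6-C4 bond order of 0.26 at the transition state and an O7-C8 bond order of 0.50. Set against their whole change, C6-C4 stands at 26% of its change in bond order, and O7-C8 stands at 47% of its change in bond order. O7-C8 is further along than C6-C4 at the transition state. The four bonds that only shift their order can be followed around the ring. On the ester side stand a C3-O7 bond order of 1.31 at the transition state and a C6-C3 bond order of 1.48. On the allyl side stand a C8-C2 bond order of 1.28 and a C2-C4 bond order of 1.54. Along the whole course the path runs in one stage, and the two forming and breaking bonds have made 37% of their change in bond order on average at the transition state. As to the position of the saddle point, the blind forecast that the transition state would be central does not hold: the transition state is early.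

The energies remain. The convention is this: unless something else is named, an energy here is a free energy (harmonic, 1 M) at PBE0-D3(BJ)/def2-TZVP on geometries from B3LYP-D3(BJ)/def2-SVP in the gas phase, and a barrier is counted from the reactant at its lowest located minimum. For the step as a whole the calculation gives a reaction energy of -36.5 kcal/mol in free energy (harmonic, 1 M) between the separate, relaxed molecules of the two sides at PBE0-D3(BJ)/def2-TZVP//B3LYP-D3(BJ)/def2-SVP in the gas phase. The climb to the boat saddle point comes out as a 24.2 kcal/mol barrier in free energy (harmonic, 1 M) above the reactant at its lowest located minimum at PBE0-D3(BJ)/def2-TZVP//B3LYP-D3(BJ)/def2-SVP in the gas phase. The blind forecast of 29.0 kcal/mol for the barrier in free energy (harmonic, 1 M) above the reactant at its lowest located minimum at PBE0-D3(BJ)/def2-TZVP//B3LYP-D3(BJ)/def2-SVP in the gas phase came out 4.8 kcal/mol too high.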